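Which bonds have to change in `CC(C)(C)CC[S@H+:7][SiH2-:5]>>CC(C)(C)CC[S:7][SiH3:5]`, and what sits at the reacting atoms on each side?

The bond to make is Si5-H7, and the bond to break is S7-H7. As drawn, from left to right, this step is a shift of a hydrogen from sulfur to silicon in the Lewis adduct of a silylene with a single thiol molecule, the second half of the insertion into the S-H bond, computed in the gas phase.

Start with the left side. The molecule there is a chain of two methylene carbons with a tert-butyl group at one end and S7 at the other. S7 bears a formal positive charge and holds H7, while Si5, bonded to it, bears a formal negative charge and two hydrogens of its own. The two charges stand on neighbouring atoms of one molecule, and the molecule as a whole is neutral. The left drawing also gives S7 a defined configuration, and the right drawing marks none there.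

On the right stands a neutral silyl sulfide. In it, S7 carries neither a charge nor a hydrogen, and Si5 carries no charge and three hydrogens, H7 being the third. Counting the bonds as drawn, S7 has three on the left and two on the right, and Si5 has three on the left and four on the right.

For both reaction energies the reactant side's energy is taken off the product side's: a difference between the reactant and the product, each at its lowest located minimum; throughout this class one molecule becomes another; geometries, harmonic frequencies and energies are all computed at B3LYP-D3(BJ)/def2-SVP in the gas phase; 298.15 K, every species an ideal gas at 1 atm; the entropy term means minus the temperature times the entropy of the product side less that of the reactant side, so lost entropy shows as a plus. This step's reaction energy: -42.4 kcal/mol in electronic energy, -41.9 kcal/mol in free energy; the correction is +0.5 kcal/mol. Taking every class together, over 17,607 computed steps in which one molecule becomes another, none larger than 26 non-hydrogen atoms, the corrections have their median at +0.1 kcal/mol; -1.6 kcal/mol to +3.1 kcal/mol holds four in five; without a class to go by, the rule by the count of molecules gives the estimate: the electronic reaction energy itself, with a margin of 3.0 kcal/mol. Counting this class alone, 141 steps give a median correction of +1.3 kcal/mol, four in five between +0.5 kcal/mol and +2.2 kcal/mol; this step lies at the lower end of that range. For a further step of the class: add 1.3 kcal/mol to its electronic reaction energy to obtain the one in free energy; margin 0.9 kcal/mol, and at least four in five of the counted corrections lie that near the median; what the margin covers is the correction's spread, not the error of a reaction energy; this class's margin exceeds half of its median correction (0.9 kcal/mol against 1.3 kcal/mol): four in five counted steps are corrected the same way, by anything from +0.5 kcal/mol to +2.2 kcal/mol, so the class's rule gives the sign rather than the amount. This step by the count of molecules: -42.4 kcal/mol unchanged, against -41.9 kcal/mol from the calculation, a gap of 0.5 kcal/mol, inside the count's margin of 3.0 kcal/mol. The class's rule, worked likewise: -42.4 kcal/mol plus 1.3 kcal/mol gives -41.1 kcal/mol, and that lies 0.8 kcal/mol from the computed -41.9 kcal/mol, inside the class's margin of 0.9 kcal/mol; of the two the rule by the count of molecules lands nearer.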